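A: The forecaster could see the structures, the bonds that change, the level and the medium, and it saw no number of the calculation. The step is `CC(C)O[CH2:7][C:5]([N-:2][O:6][C:4](C)=O)=[O:3]>>C[C:4](=O)[O-:6].CC(C)O[CH2:7][N:2]=[C:5]=[O:3]`.

B: What can be read off that drawing?

A: N2 carries the negative charge and is bonded to C5 and to O6 of the acetoxy group. C5 carries O3 and C7, and C7 bears the isopropoxy group. C7-N2 forms, while C7-C5 and N2-O6 break. O6 leaves with C4 as acetate, and C5 ends up between N2 and O3.

As drawn, from left to right, this step is a Lossen rearrangement of an O-acyl hydroxamate anion to an isocyanate and a carboxylate ion.

B: How did the forecaster reason toward a barrier?

A: The forecaster reasoned that acetate was a good leaving group and that the isopropoxy oxygen could donate a lone pair into the migrating carbon. The forecaster expected a barrier below that of a plain alkyl migration. It reasoned that the need to synchronise migration with the loss of acetate would still cost energy.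

B: And the shape of the saddle point?

A: The forecaster pictured C7 roughly midway between C5 and N2, somewhat closer to C5. It reasoned that the new bond to nitrogen would be shorter in the product than the old bond to carbon in the reactant. It also reasoned that the exothermic loss of acetate would keep the structure from looking like the product in the migration. The forecaster concluded that an advanced departure of acetate and a migration still in progress would balance, giving a central transition state.

B: Then to the energies. What does the calculation say of the step as a whole?

A: Unless something else is named, an energy here is an electronic energy at ωB97M-V/def2-TZVP on geometries from B3LYP-D3(BJ)/ma-def2-SVP (with p functions on hydrogen) in a conductor-like polarizable continuum model of water, and a barrier is counted from the reactant at its lowest located minimum; the geometries were optimised in that medium too. For the step the calculation finds a -28.1 kcal/mol reaction energy in electronic energy between the separate, relaxed molecules of the two sides at ωB97M-V/def2-TZVP//B3LYP-D3(BJ)/ma-def2-SVP (with p functions on hydrogen) in a conductor-like polarizable continuum model of water.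

B: And how high is the pass?

A: The barrier in electronic energy above the reactant at its lowest located minimum in a conductor-like polarizable continuum model of water, always with the saddle point and the minima on both sides as optimised at B3LYP-D3(BJ)/ma-def2-SVP (with p functions on hydrogen), comes to 24.1 kcal/mol at B3LYP-D3(BJ)/ma-def2-SVP (with p functions on hydrogen), 30.6 kcal/mol at M06-2X/def2-TZVP, 26.3 kcal/mol at PBE0-D3(BJ)/def2-TZVP, 27.6 kcal/mol at ωB97X-D/def2-TZVP and 29.2 kcal/mol at ωB97M-V/def2-TZVP. The blind forecast of 22.0 kcal/mol for the barrier in electronic energy above the reactant at its lowest located minimum at ωB97M-V/def2-TZVP//B3LYP-D3(BJ)/ma-def2-SVP (with p functions on hydrogen) in a conductor-like polarizable continuum model of water lies 7.2 kcal/mol under the calculated value.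

B: Take the migrating carbon next. Where does it stand on the nitrogen side?

A: The saddle point has a single imaginary frequency of 501i cm-1. The path closes with a C7-N2 distance of 1.45 Å at the product end of the path, and the saddle point has a C7-N2 distance of 2.15 Å at the transition state. The forecast of 2.10 Å for C7-N2 is 0.05 Å shorter than the calculated value and counts as a hit.

B: And on the carbon side?

A: That bond starts from a C7-C5 distance of 1.54 Å at the reactant end of the path and stands in the saddle point with a C7-C5 distance of 1.76 Å at the transition state. The forecast of 1.95 Å for C7-C5 is 0.19 Å longer than the calculated value.

B: What of the bond to the leaving oxygen?

A: It starts from an N2-O6 distance of 1.45 Å at the reactant end of the path and reaches an N2-O6 distance of 2.12 Å at the transition state.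

B: Lengths aside, what do the electrons do?

A: By bond order is meant the Wiberg bond order in the IAO basis, by charge the IAO charge, at B3LYP-D3(BJ)/ma-def2-SVP (with p functions on hydrogen). The saddle point has C7-N2 with a bond order of 0.22 at the transition state, C7-C5 with a bond order of 0.56 and N2-O6 with a bond order of 0.27. The calculation has O6 with a charge of -0.28 e at the reactant end of the path and O6 with a charge of -0.57 e at the transition state.

B: Put those bonds on a common scale.

A: C7-N2 stands at 21% of its change in bond order, C7-C5 stands at 41% of its change in bond order, and N2-O6 stands at 70% of its change in bond order. On average the three forming and breaking bonds stand at 44% of their change in bond order. The blind forecast that the transition state would be central holds: the saddle point is central.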